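Student: Which bonds change in this step, and how high is its barrier?

Tutor: Start with the groups on and next to the reacting atoms in `C[C:3]#[N+:9][CH-:7]/[C:8](C)=[C:2](/Cl)[CH3:5]>>C/[CH:3]=[N:9]/[CH:7]=[C:8](/C)[C:2](Cl)=[CH2:5]`. The step drawn here, read from left to right, is a [1,6] shift of hydrogen from a methyl group, cis to the dipole on the far carbon of the vinyl group, to the nitrile carbon of a C-vinyl nitrile ylide, giving a 2-azatriene. C5 is a methyl carbon on C2, and C2 also bears the chlorine. C3, the nitrile carbon, bears a methyl group and is joined to N9. N9 is joined to C7, which bears one hydrogen, and C7 is joined to C8, which bears a methyl group. The reactant carries a formal positive charge on N9 and a formal negative charge on C7. H5-C5 breaks and H5-C3 forms. C5-C2 rises to a double bond, C8-C7 rises to a double bond, C2-C8 drops to a single bond, and C3-N9 drops from a triple to a double bond. In the product, C3 bears the former H5 beside its methyl group, and C5 is a methylene end.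

Geometries from B3LYP-D3(BJ)/def2-SVP; on them electronic energies in the gas phase, barriers from the reactant at its lowest located minimum. -1.0 kcal/mol: by so much this step's barrier moves from M06-2X/def2-TZVP, 15.8 kcal/mol, to ωB97M-V/def2-TZVP, 14.8 kcal/mol. The median move among 166 steps of its class computed alike is -1.0 kcal/mol; between -1.5 kcal/mol and -0.7 kcal/mol fall eight of ten moves: this step lies inside that span. On a next step computed alike the M06-2X/def2-TZVP barrier and the class's median together estimate the barrier that ωB97M-V/def2-TZVP would give, allowance 0.5 kcal/mol: of the steps counted, eight of ten or more bear that out. Before anything is added, this step's two barriers stand 1.0 kcal/mol apart; once the median is added the distance is 0.0 kcal/mol (the sum: 14.8 kcal/mol): within the allowance. This step belongs to the 166 steps counted.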